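What sits on the reacting atoms in `c1cc([C:9]([CH:8]=[C:2]=[O:7])=[O:3])ccn1.[CH:4]#[CH:6]>>c1cc(-[c:9]2[cH:8][c:2](=[O:7])[cH:6][cH:4][o:3]2)ccn1`? C9 bears the pyridine ring and the carbonyl oxygen O3. C8 carries one hydrogen and links C9 to the ketene carbon C2, which bears O7. The partner is acetylene, with one hydrogen each on C4 and C6 and no other group. Two new bonds are needed, O3-C4 and C2-C6. The product holds a six-membered ring with one oxygen in it, and the pyridine ring stays attached to that ring. As drawn, from left to right, this step is a [4+2] cycloaddition of an alpha-oxoketene with an alkyne to a 4H-pyran-4-one.

How hard should this step be? The forecaster reasoned that the ketene carbon C2 was strongly electrophilic. It reasoned that the pyridyl group on C9 would make the ketene more electrophilic still. The forecaster judged that acetylene would be a poor partner, with no substituent to stabilise charge at C4 or C6. The barrier should then stand above what the same ketene would show toward an alkene. The reaction should run strongly downhill. Pi bonds would be traded for two new sigma bonds, and the cumulated ketene would be destroyed.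

What exactly is being counted? What follows is electronic energy at ωB97M-V/def2-TZVP on geometries from B3LYP-D3(BJ)/def2-SVP in the gas phase wherever nothing else is named, with each barrier counted from the separated molecules. How high is the saddle point, then? The calculation finds a barrier of 22.3 kcal/mol in electronic energy above the separated molecules at ωB97M-V/def2-TZVP//B3LYP-D3(BJ)/def2-SVP in the gas phase. The blind forecast of 27.0 kcal/mol for the barrier in electronic energy above the separated molecules at ωB97M-V/def2-TZVP//B3LYP-D3(BJ)/def2-SVP in the gas phase came out 4.7 kcal/mol too high.

But which barrier is that? Each added term has to be checked in turn. Zero-point energy comes first, and the count stands at a barrier of 23.5 kcal/mol in electronic energy with zero-point energy above the separated molecules at ωB97M-V/def2-TZVP//B3LYP-D3(BJ)/def2-SVP in the gas phase. Enthalpy brings a barrier of 22.5 kcal/mol in enthalpy above the separated molecules at ωB97M-V/def2-TZVP//B3LYP-D3(BJ)/def2-SVP in the gas phase. The free energy of activation is the difference in free energy between the transition state and the starting point, the quantity that governs the rate at a given temperature. The harmonic treatment gives a barrier of 33.7 kcal/mol in free energy (harmonic, 1 atm) above the separated molecules at ωB97M-V/def2-TZVP//B3LYP-D3(BJ)/def2-SVP in the gas phase. How much depends on the low modes? Handled after Grimme, they yield a barrier of 33.9 kcal/mol in free energy (low modes after Grimme, 1 atm) above the separated molecules at ωB97M-V/def2-TZVP//B3LYP-D3(BJ)/def2-SVP in the gas phase. Does the standard state matter? With that choice changed, the count arrives at a barrier of 32.0 kcal/mol in free energy (low modes after Grimme, 1 M) above the separated molecules at ωB97M-V/def2-TZVP//B3LYP-D3(BJ)/def2-SVP in the gas phase.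

Must the count begin at the separated molecules? From the other possible zero, the saddle point stands at a barrier of 25.3 kcal/mol in electronic energy above the complex of the two partners at ωB97M-V/def2-TZVP//B3LYP-D3(BJ)/def2-SVP in the gas phase. The same zero carries a barrier of 28.0 kcal/mol in free energy (low modes after Grimme, 1 atm) above the complex of the two partners at ωB97M-V/def2-TZVP//B3LYP-D3(BJ)/def2-SVP in the gas phase. How far apart do the two zeros lie? Counted from the complex of the two partners the barrier in electronic energy at B3LYP-D3(BJ)/def2-SVP in the gas phase is 5.2 kcal/mol higher than counted from the separated molecules. One caution: in a basis of this size each partner borrows the other's basis functions once the two are close, which lowers the complex and the transition state by a few kcal/mol against the separated molecules (basis-set superposition).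

Where does the step lead? It delivers a reaction energy in electronic energy between the separate, relaxed molecules of the two sides at ωB97M-V/def2-TZVP//B3LYP-D3(BJ)/def2-SVP in the gas phase that comes to -57.5 kcal/mol. The blind forecast of -65.0 kcal/mol for the reaction energy in electronic energy between the separate, relaxed molecules of the two sides at ωB97M-V/def2-TZVP//B3LYP-D3(BJ)/def2-SVP in the gas phase came out 7.5 kcal/mol too low. The path itself has a reaction energy in electronic energy between the minima at the two ends of the path at ωB97M-V/def2-TZVP//B3LYP-D3(BJ)/def2-SVP in the gas phase that comes to -54.4 kcal/mol. The same path carries a reaction energy in electronic energy between the minima at the two ends of the path at B3LYP-D3(BJ)/def2-SVP in the gas phase that comes to -59.7 kcal/mol.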